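We have one position to play with on this board: the group on the carbon that holds sulfur, the carbon that also bears two methyl groups. Five groups go there: cyclopentyl, cyclobutyl, 4-bromophenyl, isobutyl and isopropyl. Let us draw the cyclopentyl member as a reaction, with the reacting atoms numbered: `CC(C)(C1CCCC1)[S@@H+:5][SiH2-:4]>>CC(C)(C1CCCC1)[S:5][SiH3:4]`.

Now we read it from left to right. On the left, S5 carries H5 and a positive charge, and its neighbour Si4 carries two hydrogens and a negative charge. On the right, silicon has three hydrogens, sulfur has lost its hydrogen, and neither atom bears a charge. One hydrogen has moved between two atoms that are bonded to each other, and those two atoms stay joined on both sides of the arrow. So Si4-H5 forms and S5-H5 breaks, in the same step, and all five members share this change. There is one bond formed, one bond broken, and a single hydrogen in transit.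

What differs? Here are two more reactants for the board, the aryl one `CC(C)([SH+:5][SiH2-:4])c1ccc(Br)cc1` and an open chain, `CC(C)CC(C)(C)[SH+:5][SiH2-:4]`. In every member the varied group stands on the carbon next to S5. One carbon therefore separates the group from S5, and two atoms separate it from Si4. The reacting atoms themselves are identical throughout.

We can sort the groups by the atom that attaches them. The cyclopentyl, cyclobutyl and isopropyl groups each attach through a carbon that carries one hydrogen. Two of these are rings, of five and four carbons, and the third is an open branch. The isobutyl group attaches through a methylene carbon, and its branch point lies one carbon further out. The 4-bromophenyl group attaches through a carbon of a six-membered ring, a carbon with no hydrogen on it, and its bromine sits on the ring atom opposite.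

So we have three questions on the board. How high is the climb for H5 in each member? What else moves from member to member along with that climb? And where along the path does each saddle point stand?

Before we write any energy, we agree on how we count. Here the level is ωB97M-V/def2-TZVP//B3LYP-D3(BJ)/def2-SVP in the gas phase, energies are told in electronic energy and a barrier is measured from the reactant at its lowest located minimum, save where something else is named.

Now the climbs, all five at once. In rising order of the barrier in electronic energy above the reactant at its lowest located minimum at ωB97M-V/def2-TZVP//B3LYP-D3(BJ)/def2-SVP in the gas phase: the 4-bromophenyl member, 20.6 kcal/mol; the isopropyl member, 21.7 kcal/mol, and the cyclobutyl member, 21.9 kcal/mol, and the cyclopentyl member, 22.0 kcal/mol, and the isobutyl member, 22.1 kcal/mol, about the same. The five values span a range of 1.5 kcal/mol between the lowest and the highest value of the barrier in electronic energy above the reactant at its lowest located minimum at ωB97M-V/def2-TZVP//B3LYP-D3(BJ)/def2-SVP in the gas phase in the series.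

Which other quantity shall we set beside these? One at a time, and the reaction energy comes to hand at once, with two formal charges on the left of the arrow and none on the right. In rising order of the reaction energy in electronic energy between the reactant and the product, each at its lowest located minimum at ωB97M-V/def2-TZVP//B3LYP-D3(BJ)/def2-SVP in the gas phase: the 4-bromophenyl member, -45.1 kcal/mol; the isopropyl member, -43.2 kcal/mol, and the cyclopentyl member, -43.0 kcal/mol, and the cyclobutyl member, -42.7 kcal/mol, and the isobutyl member, -42.6 kcal/mol, about the same.

Next we go to the saddle point itself, and we need a convention for talking about bonds there. Bond orders are Wiberg bond orders in the IAO basis, at B3LYP-D3(BJ)/def2-SVP. Where on the path does the saddle point stand? The transition state is central in all five members.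

Let us take the aryl case and ask how far each of the two bonds has come. Si4-H5 has made 60% of its change in bond order at the transition state of the 4-bromophenyl member, and S5-H5 has made 59% of its change in bond order. At the transition state of the 4-bromophenyl member, Si4-H5 and S5-H5 are about equally far along. The distances around the moving hydrogen in that structure are 1.64 Å for Si4-H5 and 1.63 Å for S5-H5 at the transition state of the 4-bromophenyl member.

Now the open chain on the methylene carbon, with the same two questions. Si4-H5 has made 59% of its change in bond order at the transition state of the isobutyl member, and S5-H5 has made 58% of its change in bond order. Si4-H5 and S5-H5 are about equally far along at the transition state of the isobutyl member. Its distances come out as 1.64 Å for Si4-H5 and 1.64 Å for S5-H5 at the transition state of the isobutyl member.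

What do the two rings give for the same distances? The optimised structures have 1.64 Å for Si4-H5 and 1.64 Å for S5-H5 at the transition state of the cyclopentyl member, and 1.65 Å for Si4-H5 and 1.64 Å for S5-H5 at the transition state of the cyclobutyl member. For the isopropyl member we write down 1.65 Å for Si4-H5 and 1.64 Å for S5-H5 at the transition state of the isopropyl member.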